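Let us read the groups off the board, with the whole step drawn out: `c1n(ccn1)CCCN1[C@@](C)(O)CC(C)(N([C:4](=[O:7])[O:8][C:1]([CH3:6])(C)C)C1=S)C>>C[C:1](=[CH2:6])C.S=C1N(CCCn2ccnc2)[C@](C)(CC(C)(N1[C:4](=[O:8])[OH:7])C)O`. On the left, C1 is a tertiary carbon that carries O8, the methyl carbon C6 and two further methyl groups. O8 joins C1 to the carbonyl carbon C4, and C4 bears O7 and a ring nitrogen as well. That nitrogen sits between the thiocarbonyl carbon and a ring carbon with two methyl groups. H6 is one of the hydrogens on C6. On the right, C1 and C6 belong to a separate molecule, and the former H6 sits on O7.

Comparing the two sides, we see that O7-H6 forms, while C1-O8 and C6-H6 break. C4-O7 drops to a single bond, and O8-C4 and C1-C6 each rise to a double bond.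

The reaction is a loss of isobutene from a tert-butyl carbamate.

What should the transition state look like? The forecaster pictured a tertiary carbocation paired with a carbamate-like anion. It thought that three methyl-type groups should stabilise the positive charge on C1, so C1-O8 should stretch beyond its normal length. The forecaster expected H6 to be shared, somewhat closer to oxygen than a symmetric position would put it. It reasoned that the nitrogen lone pair should be shared with the thiocarbonyl group, and that the carbamate should therefore be a better leaving group. The forecaster judged that this should lower the barrier slightly relative to simple tert-butyl esters. It argued that the separated charge should receive no stabilisation in the gas phase.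

Now we look at the geometries. The reactant has C1-O8 measuring 1.47 Å at the path's reactant end and a C6-H6 distance of 1.09 Å at the path's start. The saddle point shows an O7-H6 distance of 1.45 Å and C1-O8 at 2.32 Å and C6-H6 at 1.23 Å. On the product side we find O7-H6 at 0.98 Å at the path's end. Concerning H6, the blind guess of 1.30 Å for O7-H6 at the saddle point lay 0.15 Å too short. The forecast of 2.40 Å for C1-O8 lay 0.08 Å too long.

How far has each bond changed? GFN2-xTB yielded the bond orders, of Wiberg's kind. The saddle point has O7-H6 with a bond order of 0.24 at the saddle point, C6-H6 with a bond order of 0.56 and C1-O8 with a bond order of 0.13. Among the heavy atoms, the computed structure shows C4-O7 with a bond order of 1.43, O8-C4 with a bond order of 1.56 and C1-C6 with a bond order of 1.37.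

How high is the climb? The neural network potential OrbMol v2 supplied both energies and geometries. The potential mimics ωB97M-V in def2-TZVPD. A small network taught on like steps at the potential's target DFT level adjusted the electronic energies and left the geometries unchanged. The zero is the minimum on the reactant side, with gas-phase electronic energy. For this step we have an activation barrier of 39.3 kcal/mol. The blind forecast of 34.0 kcal/mol for the barrier came out 5.3 kcal/mol too low. A single initial conformer stands behind the barrier.

And where does the step finish? Here we have an 11.7 kcal/mol reaction energy between the two end minima, where the products stay together as one complex. Zero-point energy is not part of the electronic energies, while a hydrogen moves in this step.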